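In `C/[N:9]=[C:8](\C)[O:4][c:6]1ccc(OC(F)(F)F)cc1>>C[N:9]([C:8](C)=[O:4])[c:6]1ccc(OC(F)(F)F)cc1` the bond to be made is C6-N9 and the bond to be broken is C6-O4. As drawn, from left to right, this step is a Chapman rearrangement.

The molecule on the left, `C/[N:9]=[C:8](\C)[O:4][c:6]1ccc(OC(F)(F)F)cc1`, is an aryl imidate. C8 carries a methyl group, a double bond to N9 and a single bond to O4. N9 has two neighbours, C8 and a methyl group of its own. O4 also has two neighbours, C8 and C6, and C6 is a carbon of a benzene ring, flanked by two ring neighbours. The ring carbon para to C6 bears a trifluoromethoxy group, whose oxygen is a separate atom from O4. Along the chain of the reactant, O4 and C8 stand between C6 and N9.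

The molecule on the right, `C[C:8](=[O:4])[N:9](C)[c:6]1ccc(OC(F)(F)F)cc1`, is an amide. Its nitrogen, N9, has three neighbours: C8, the methyl group and the ring carbon C6. O4 is now bound to C8 alone, as the carbonyl oxygen, and C8 carries its methyl group, O4 and N9. O4-C8 rises to a double bond. C8-N9 drops to a single bond. The ring carbon C6 passes from O4 to N9, and on the right its substituent is the amide nitrogen. Neither side carries a formal charge on any atom as drawn.

Electronic energies in the gas phase are used throughout; reaction energies are differences between the reactant and the product, each at its lowest located minimum; the geometries come from B3LYP-D3(BJ)/def2-SVP and stay the same at both levels. From B3LYP-D3(BJ)/def2-SVP to B3LYP-D3(BJ)/def2-TZVP this step's reaction energy goes from -20.4 kcal/mol to -19.1 kcal/mol, a shift of +1.3 kcal/mol. Among the 151 steps counted for this class, the shift has its median at +1.0 kcal/mol; +0.2 kcal/mol to +1.6 kcal/mol holds eight of ten; among those counted, this step lies inside that span. Given a further step of the class, the reaction energy at B3LYP-D3(BJ)/def2-TZVP is estimated as the one at B3LYP-D3(BJ)/def2-SVP plus 1.0 kcal/mol; the margin is 0.8 kcal/mol, as far as that span reaches from the median; such a margin covers the move from one level to the other and says nothing of the error left at the second. Applied to this step, the rule turns -20.4 kcal/mol into -19.4 kcal/mol (plus 1.0 kcal/mol), where B3LYP-D3(BJ)/def2-TZVP gives -19.1 kcal/mol; 0.3 kcal/mol apart, inside the margin.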